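`CC(C)[n:6]1[n:2][c:1](C)[o:8][c:3]1=O`

On the ring of this reactant, an isopropyl group sits on N6 and a methyl group sits on C1. C3 carries a carbonyl oxygen and is bonded to N6 and to the ring oxygen O8. N2 bears no substituent and is bonded to N6 and C1. The reaction as drawn is `CC(C)[n:6]1[n:2][c:1](C)[o:8][c:3]1=O>>CC(C)[N-:6][N+:2]#[C:1]C.O=[C:3]=[O:8]`. As drawn, from left to right, this step is a loss of carbon dioxide from a 1,3,4-oxadiazol-2(3H)-one to a nitrile imine.

The reactant `C[c:1]1[n:2][n:6](C(C)C)[c:3](=O)[o:8]1` is a five-membered ring with its atoms in the order N6, N2, C1, O8, C3, and C3 is bonded back to N6. It is a single neutral molecule, with no formal charges as drawn. Reading the two sides of the arrow, two ring bonds break: C1-O8 and N6-C3. These two cuts split the ring into two fragments. One fragment holds C3, its carbonyl oxygen and O8. The other holds N6, N2 and C1, with the isopropyl group on N6 and the methyl group on C1.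

In the first fragment, C3-O8 is a single bond in the ring and rises to a double bond, and C3 bears two double bonds to oxygen in `O=C=O`. In the second fragment, `C[C:1]#[N+:2][N-:6]C(C)C`, the ring is gone and the atoms form an open chain. What is new there is the triple bond between C1 and N2, which is drawn as a double bond in the ring, along with a formal positive charge on N2 and a formal negative charge on N6. N2-N6 is drawn as a single bond on both sides.

Both barriers count from the reactant at its lowest located minimum, at B3LYP-D3(BJ)/def2-SVP in the gas phase, with geometries and harmonic frequencies of that level; in this class one molecule passes through the saddle point. Added here is the change in zero-point energy, the energy that a molecule's vibrations keep even at absolute zero. A correction of -3.4 kcal/mol leads from 54.9 kcal/mol in electronic energy to 51.5 kcal/mol with zero-point energy. Over 83 counted reactions of the class: a median of -3.3 kcal/mol, -3.6 kcal/mol to -3.0 kcal/mol for four in five. For a further reaction of the class: its electronic barrier less 3.3 kcal/mol, margin 0.3 kcal/mol: enough in at least four of five counted reactions. For this reaction the median correction gives 51.6 kcal/mol, the computed barrier 51.5 kcal/mol: a gap of 0.1 kcal/mol, inside the margin.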